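`CO[CH:2]=[C:1]=O.CC(C)[C:6](C)=[C:3]=O`

Take the bonds C2-C3 and C1-C6, which have to be made in this reaction: `CO[CH:2]=[C:1]=O.CC(C)[C:6](C)=[C:3]=O>>CO[C@H:2]1[C:1](=O)[C@:6](C)(C(C)C)[C:3]1=O`. As drawn, from left to right, this step is a [2+2] cycloaddition of two ketenes to a cyclobutane-1,3-dione.

What are you looking at on the left of the arrow? The molecule `CO[CH:2]=[C:1]=O` is a ketene. Count the bonds at C1: a double bond to oxygen and a double bond to C2. And what does C2 carry besides? One hydrogen and a methoxy group, attached through the methoxy oxygen. The partner `C[C:6](=[C:3]=O)C(C)C` is a ketene as well. Its C3 has a double bond to oxygen and a double bond to C6. C6 carries a methyl group and an isopropyl group, and it has no hydrogen.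

Now, which atoms are joined? C2, the carbon with the methoxy group, forms its new bond to C3, the carbonyl carbon of the partner. C1, the carbonyl carbon of the methoxy-bearing ketene, forms its new bond to C6. Each new bond therefore joins a carbonyl carbon of one molecule to the substituted carbon of the other.

What has to be broken? Look through the drawn structures and you find that no bond breaks outright. Instead, C2-C1 drops to a single bond, and C6-C3 drops to a single bond. The carbon-oxygen double bonds on C1 and C3 stand in the product as they stand in the ketenes, and the methoxy, methyl and isopropyl groups stay on their carbons.

What is new in the product, `CO[C@H:2]1[C:1](=O)[C@:6](C)(C(C)C)[C:3]1=O`? A four-membered carbon ring, with the atoms in the order C2, C1, C6, C3. C1 and C3 are its two carbonyl carbons, each now bonded to both C2 and C6.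

Counted from the separated molecules; in this class two molecules meet at the saddle point; all at B3LYP-D3(BJ)/def2-SVP, geometries and harmonic frequencies too, as ideal gases at 298.15 K and 1 atm each. Added here are the changes in zero-point energy and thermal enthalpy and the entropy term, which is minus the temperature times the change in entropy. The barrier goes from 12.9 kcal/mol in electronic energy to 27.1 kcal/mol in free energy: by +14.2 kcal/mol. Two molecules become one unit at the saddle point, so free motion turns into vibration: the entropy term alone comes to +13.7 kcal/mol. 99 reactions of the class are counted: their median correction is +13.8 kcal/mol, and four of five run from +12.9 kcal/mol to +14.7 kcal/mol; here it lies inside that range. For a further reaction of the class: its electronic barrier plus 13.8 kcal/mol, margin 0.9 kcal/mol: enough in at least four of five counted reactions. This reaction's own sum, 26.7 kcal/mol, misses the computed 27.1 kcal/mol by 0.4 kcal/mol: inside the margin.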